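The forecaster could see the two drawn structures, the list of bonds that change, and the level and medium of the calculation. It could see no energy, no length and no bond order.

The starting material is `[CH2:7]=[N:5][NH:1][N:9]([CH3:3])O`. A methyl group, C3, sits on N9, the nitrogen that also carries the hydroxyl group. N9 is joined to N1, N1 to N5, and N5 is double-bonded to the terminal methylene carbon C7. In the product `[CH3:3][CH2:7]/[N:5]=[NH+:1]\[N-:9]O` the methyl group stands on C7 as part of an ethyl group. So C3-N9 breaks and C3-C7 forms. As drawn, the product carries a formal negative charge on N9 and a formal positive charge on N1.

The forecaster pictured an internal displacement at the methyl carbon, with C7 attacking and N9 leaving. It reasoned that the methyl group would have to pass between two atoms close to each other in the chain, with poor angles for an in-line substitution. The forecaster argued that separating charge with nothing around the molecule to stabilise it should add further cost to the barrier. The forecaster also thought the charge-separated product would lie above the neutral starting material, so it expected a late transition state. The new bond to C7 should then be the shorter of the two partial bonds, and the forecaster assumed typical methyl-transfer distances for both.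

Now to the optimised saddle point, which has a single imaginary frequency of 575i cm-1. The forming bond is the one to look at to begin with: the structure has C3-C7 measuring 2.23 Å at the transition state. The forecast of 2.05 Å for C3-C7 was 0.18 Å too short. The bond to the leaving nitrogen starts with C3-N9 measuring 1.46 Å at the reactant end of the path, and the saddle point shows C3-N9 measuring 2.23 Å at the transition state. On this distance, the forecast of 2.15 Å for C3-N9 was 0.08 Å too short, which counts as a hit.

Lengths say where the atoms are; bond orders say how much bonding there is. For what comes next, the charges are IAO charges and the bond orders are of Wiberg's kind, in the IAO basis, at B3LYP-D3(BJ)/def2-SVP. In these terms C3-C7 has made 41% of its change in bond order at the transition state, and C3-N9 has made 56% of its change in bond order. The calculation also finds that on average the two forming and breaking bonds stand at 48% of their change in bond order. As to where the saddle point lies on the way, the blind forecast that the transition state would be late does not hold: the transition state is central.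

What remains is the height of the climb. For the energies, the level is M06-2X/def2-TZVP//B3LYP-D3(BJ)/def2-SVP in the gas phase and the energies are given in electronic energy, unless something else is named; a barrier is counted from the minimum at the reactant end of the path. The two ends of the path are separated by a reaction energy in electronic energy between the minima at the two ends of the path at M06-2X/def2-TZVP//B3LYP-D3(BJ)/def2-SVP in the gas phase that comes to 4.3 kcal/mol. Getting the methyl group across costs a 65.9 kcal/mol barrier in electronic energy above the minimum at the reactant end of the path at M06-2X/def2-TZVP//B3LYP-D3(BJ)/def2-SVP in the gas phase. The blind forecast of 42.0 kcal/mol for the barrier in electronic energy above the minimum at the reactant end of the path at M06-2X/def2-TZVP//B3LYP-D3(BJ)/def2-SVP in the gas phase was 23.9 kcal/mol too low.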